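The forecaster had the drawings of the two molecules, the list of bonds that change, the level and the medium. It had no energy, no distance and no charge from the calculation. Partner A is `CO[C:4](C)=[C:6]=O`, which bears C4 and C6, and partner B is `[O:9]=[CH:3]C1CC1`, which bears C3 and O9. Reading the drawings as any chemist would, C4 carries a methoxy group and a methyl group, C4 is doubly bonded to C6, and C6 is doubly bonded to its own oxygen. C3 is the aldehyde carbon, it carries a cyclopropyl ring, and O9 is its oxygen. Two bonds form: C4-C3 and C6-O9. The drawn product has a four-membered ring.

The forecaster reasoned that both bonds would form in one step. It reasoned that C6 should be the most electrophilic site and that O9 should be the best nucleophile in the pair. The forecaster expected the O9 to C6 contact to lead and the C4-C3 contact to lag. The forecaster reasoned that the methoxy group would make C4 more nucleophilic (a mistaken attribution: C4 is nucleophilic through donation from the ketene oxygen, not from the methoxy group it bears) and so would help the closure onto C3. The forecaster thought that the methyl group would cost something in a tight transition state. The forecaster judged that the cyclopropyl group would slightly deactivate C3. The forecaster judged that none of these effects would be dramatic, and it guessed its barrier on those grounds. The forecaster expected C6-O9 to be appreciably advanced at the transition state and C4-C3 to be still long. The forecaster concluded from those two lengths that the transition state would be central.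

Now to the calculation, and first to its terms. The level is M06-2X/def2-TZVP//B3LYP-D3(BJ)/def2-SVP in the gas phase and the energies are given in free energy (low modes after Grimme, 1 atm), unless something else is named; a barrier is counted from the complex of the two partners. The path has a single stage. How high is the climb from the complex? The calculation gives a 24.6 kcal/mol barrier in free energy (low modes after Grimme, 1 atm) above the complex of the two partners at M06-2X/def2-TZVP//B3LYP-D3(BJ)/def2-SVP in the gas phase. The blind forecast of 32.0 kcal/mol for the barrier in free energy (low modes after Grimme, 1 atm) above the complex of the two partners at M06-2X/def2-TZVP//B3LYP-D3(BJ)/def2-SVP in the gas phase came out 7.4 kcal/mol too high. For the step as a whole, the computed figure is a -27.1 kcal/mol reaction energy in free energy (low modes after Grimme, 1 atm) between the minima at the two ends of the path at M06-2X/def2-TZVP//B3LYP-D3(BJ)/def2-SVP in the gas phase.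

Next comes the geometry, which is what a bench chemist would want to picture. The optimised structure has C4-C3 measuring 2.43 Å at the transition state. The forecast of 2.20 Å for C4-C3 came out 0.23 Å too short. The oxygen end of the forming ring shows C6-O9 measuring 1.87 Å. The forecast of 1.85 Å for C6-O9 came out 0.02 Å too short, which counts as a hit. As a yardstick, the finished ring has C4-C3 measuring 1.56 Å at the product end of the path and C6-O9 measuring 1.36 Å.

How far have the bonds come on the way to that ring? By bond order is meant the Wiberg bond order in the IAO basis, by charge the IAO charge, at B3LYP-D3(BJ)/def2-SVP. The two new contacts carry a bond order of 0.20 for C4-C3 at the transition state and a bond order of 0.36 for C6-O9. The two old double bonds show a bond order of 1.35 for C4-C6 and a bond order of 1.42 for C3-O9. Charge passes between the molecules as well: partner A has given up 0.03 e of charge at the transition state, and partner B has taken up 0.03 e of charge at the transition state. In terms of distance covered, C4-C3 has covered 21% of the way to its product bond order at the transition state, and C6-O9 has covered 34% of the way to its product bond order. On average the two forming bonds stand at 28% of their change in bond order, and the structure has a synchronicity of 0.78 at the transition state. As to the look of the transition state, the blind forecast that the transition state would be central does not hold: the transition state is early.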